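The open-chain reactant `C/[C:4](N)=[N:8]\[N:3]=[CH2:5]` is a chain of four reacting atoms. C4 carries a methyl group and an amino group and is drawn with a double bond to N8. N8 is joined by a single bond to N3, and N3 is drawn with a double bond to C5, a methylene end with two hydrogens. The product `C[C:4]1(N)[N:8]=[N:3][CH2:5]1` is a ring of four atoms. To reach it, the C4-C5 bond forms between the two carbon termini. C4-N8 drops to a single bond, C5-N3 drops to a single bond, and N8-N3 rises to a double bond. The reacting atoms at the transition state form a ring of four atoms.

The forecaster reasoned that only one new bond is made and nothing is cut loose, so that the path should have a single transition state and no intermediate. It reasoned that the termini would rotate as they come closer and that all bond changes would belong to one event. The forecaster judged the closure to be costly in energy, since a small ring would replace an open conjugated chain and two carbon-nitrogen double bonds would be traded for one nitrogen-nitrogen double bond. The forecaster inferred that the barrier would lie above that cost and that the transition state would look like the ring, with the two carbons already close. The forecaster thought that the amino and methyl groups on C4 might ease the change at that carbon a little, while it expected no such help at the methylene end. It expected the nitrogen lone pairs to add to the cost of the twisted geometry.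

Two conventions are needed for the walk along the path. For the energies, what follows is electronic energy at B3LYP-D3(BJ)/def2-SVP in the gas phase wherever nothing else is named, with each barrier counted from the minimum at the reactant end of the path. For the bonding, the bond orders are of Wiberg's kind, in the IAO basis and the charges are IAO charges.

The quantity to watch is the distance between the two carbon termini and the bond order between them. On the reactant side of the summit, at 27% of the stretch of the path in which the bonds change the electronic energy at B3LYP-D3(BJ)/def2-SVP in the gas phase is 47.3 kcal/mol above the minimum at the reactant end of the path, with C4-C5 at 2.13 Å (bond order 0.34). Where does the summit itself lie? The calculation places it as follows: the transition state comes at 41% of the stretch of the path in which the bonds change. Its height comes out as a barrier of 49.7 kcal/mol in electronic energy above the minimum at the reactant end of the path at B3LYP-D3(BJ)/def2-SVP in the gas phase. On the same geometries a second method gives a barrier of 47.0 kcal/mol in electronic energy above the minimum at the reactant end of the path at ωB97M-V/def2-TZVP//B3LYP-D3(BJ)/def2-SVP in the gas phase. On the height, the blind forecast of 47.0 kcal/mol for the barrier in electronic energy above the minimum at the reactant end of the path at B3LYP-D3(BJ)/def2-SVP in the gas phase came out 2.7 kcal/mol too low. On the place of the summit, the blind forecast that the transition state would be late does not hold: judged by how far the bond changes have come, the transition state is central.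

Beyond the summit the same two carbons remain the thing to look at, now at the ring end of the stretch. There, at 99% of the stretch of the path in which the bonds change the electronic energy at B3LYP-D3(BJ)/def2-SVP in the gas phase is 31.5 kcal/mol above the minimum at the reactant end of the path, with C4-C5 at 1.62 Å (bond order 0.92). On the course of the bond changes, the blind forecast that the path would run in one stage holds: along the path the bonds change in one stage.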